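`CO[C:7]1=[N:2][C@H:8](C2OCCO2)[CH2:1]1>>CO[C:7](/[N:2]=[CH:8]/C1OCCO1)=[CH2:1]`

`CO[C:7]1=[N:2][C@@H:8](c2ccoc2)[CH2:1]1>>CO[C:7](/[N:2]=[CH:8]/c1ccoc1)=[CH2:1]`

The pair shown is made of two reactions of a single class: from left to right as drawn, a four-electron ring opening of a 1-azetine each time.

The 1,3-dioxolan-2-yl member and the 3-furyl member both start from a single molecule built on a four-membered ring with a methoxy group attached. Read round that ring, the atoms are C7, N2, C8 and C1. C7 carries the methoxy group and is double-bonded to N2, C1 is a ring methylene, and C8 carries one hydrogen and the group that varies. The right-hand side is again a single molecule, now an open chain running C1, C7, N2, C8, with C1 as a methylene end and the methoxy group still on C7.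

The bond changes are the same in both reactions. The C1-C8 bond breaks. The C1-C7 bond rises to a double bond, and the N2-C8 bond rises to a double bond. The C7-N2 bond drops to a single bond.

One group separates the two members. The 1,3-dioxolan-2-yl member has a saturated five-membered ring with two oxygens, attached through the carbon between them. The 3-furyl member has a furan ring, attached through a carbon with no bond to the ring oxygen. On both sides of each reaction this group stands directly on C8, one of the atoms whose bonds change.

Right-hand side less left-hand side, taken between the reactant and the product, each at its lowest located minimum: that is either member's reaction energy; a difference of 1.0 kcal/mol or less is too close to call; above that, the lower reaction energy is the more negative or less positive one; reactants and products keep the structures optimised at B3LYP-D3(BJ)/def2-SVP, at whichever level their energy is computed; neither the kind of energy nor the medium changes: each number is an electronic reaction energy in the gas phase.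

For the reaction energy at B3LYP/def2-SVP the calculation returns 4.0 kcal/mol for the 1,3-dioxolan-2-yl member and -6.5 kcal/mol for the 3-furyl member, so that the 3-furyl member lies 10.5 kcal/mol lower.

The 1,3-dioxolan-2-yl member's reaction energy at B3LYP-D3(BJ)/def2-SVP amounts to 4.5 kcal/mol, the 3-furyl member's to -6.1 kcal/mol, so that the 3-furyl member lies 10.6 kcal/mol lower.

Run the 3-furyl member's reaction forwards and the 1,3-dioxolan-2-yl member's backwards, on paper: the energy of that exchange is the 3-furyl member's reaction energy less the 1,3-dioxolan-2-yl member's.

From B3LYP/def2-SVP to B3LYP-D3(BJ)/def2-SVP, +0.5 kcal/mol is the shift of the 1,3-dioxolan-2-yl member's reaction energy and +0.4 kcal/mol that of the 3-furyl member's; the difference was -10.5 kcal/mol and becomes -10.6 kcal/mol: a change of 0.1 kcal/mol.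

From 336 reactions of this class 399 pairs were formed and counted: 0.3 kcal/mol is the median size of a difference's change, 1.0 kcal/mol that of a reaction energy's shift; in eight pairs out of ten the change is 0.7 kcal/mol or less; ranking is possible at B3LYP/def2-SVP for 312 pairs: at B3LYP-D3(BJ)/def2-SVP the ranking comes out the same in 297, opposite in 1, too close to call in 14; this pair was itself counted.

On a further pair from this class, take the difference as it stands at B3LYP/def2-SVP and use that value at B3LYP-D3(BJ)/def2-SVP: eight pairs out of ten stay within 0.7 kcal/mol; the lower member stays the lower in 297 of 312 pairs that can be ranked; single reaction energies are shifted at least twice as much, 1.0 kcal/mol against 0.3 kcal/mol in the median; what is measured is the change of level, not the error of either level.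

Carried over unchanged, this pair's difference would be off by 0.1 kcal/mol, within the 0.7 kcal/mol allowed; the 3-furyl member stays the lower member, at B3LYP/def2-SVP and at B3LYP-D3(BJ)/def2-SVP.

How often such an estimate holds was counted on some computed cases of the class; for further cases it may hold less often.

With the geometries unchanged, a better level, ωB97M-V/def2-TZVP, gives reaction energies of +9.1 kcal/mol for the 1,3-dioxolan-2-yl member and +0.9 kcal/mol for the 3-furyl member.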